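What sits at the reacting atoms of `O=[S:3]1(=O)[CH2:7][CH:1]=[CH:6][CH:5]=[C:4](c2ncco2)[CH2:9]1>>O=[S:3]=O.c1coc([C:4](/[CH:5]=[CH:6]\[CH:1]=[CH2:7])=[CH2:9])n1`? S3 carries two oxygens and stands in a seven-membered ring between two methylene carbons, C7 and C9. C9 is bonded to C4, which bears an oxazole ring through the carbon between that ring's nitrogen and oxygen. C7 is bonded to C1, which carries one hydrogen.

The step drawn here, read from left to right, is a cheletropic loss of sulfur dioxide from a 2,7-dihydrothiepine 1,1-dioxide to a hexa-1,3,5-triene whose middle double bond is cis along the chain.

What are the molecules on each side? The reactant is a cyclic sulfone with the double bonds C1-C6 and C5-C4, joined through the single bond C6-C5. The products are sulfur dioxide and an open-chain triene.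

Which bonds break? Two do, C7-S3 and C9-S3, and S3 leaves with its two oxygens.

What becomes of the carbon chain? C7-C1 rises to a double bond, C6-C5 rises to a double bond, and C4-C9 rises to a double bond. C1-C6 drops to a single bond, and C5-C4 drops to a single bond. C7 and C9 become the two methylene ends of the open chain.

The geometries are those optimised in the gas phase, and a solvent model enters by single-point energies on them; as its zero a barrier has the reactant at its lowest located minimum; barriers are told in electronic energy, at B3LYP-D3(BJ)/def2-SVP. From the gas phase to a conductor-like polarizable continuum model of toluene this step's barrier goes from 20.3 kcal/mol to 21.0 kcal/mol: a change of +0.7 kcal/mol. In the class as counted, 137 steps, the same change of medium shifts the barrier by +0.6 kcal/mol in the median, and by +0.1 kcal/mol to +0.8 kcal/mol in eight of ten; this step is one of the counted; it lies within that span. If a further step of this class is in question, add 0.6 kcal/mol to its barrier in the gas phase to estimate the one in the conductor-like model of toluene; the margin that goes with the estimate is 0.5 kcal/mol, the span's greatest distance from the median; such a margin leaves the continuum model's own error aside; more than half of the median shift is margin here (0.5 kcal/mol of 0.6 kcal/mol): the direction carries to a further step, the size much less so. Taking this step as the case, 20.3 kcal/mol plus 0.6 kcal/mol is 20.9 kcal/mol; computed in the conductor-like model of toluene, the barrier is 21.0 kcal/mol, and that leaves 0.1 kcal/mol, inside the margin; with nothing added the gap would be 0.7 kcal/mol. This step's gas-phase barrier is better taken from ωB97M-V/def2-TZVP, which on the same geometries gives 37.3 kcal/mol.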